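A: Take the step `C[C@:9]12[C@@H](C(F)(F)F)[C@H]([N+](=O)[O-])[C@H:8]([N:6]=[N:3]1)[N:7]=[N:1]2>>C[C:9]1=[N:3][N:6]=[CH:8][C@@H]([N+](=O)[O-])[C@@H]1C(F)(F)F.[N:7]#[N:1]`. C9 carries a methyl group, and the ring carbon next to it carries the trifluoromethyl group. C8 carries a hydrogen, and the ring carbon next to it carries the nitro group.

B: And the nitrogens?

A: Two nitrogen bridges span C9 and C8, each drawn with a nitrogen-nitrogen double bond: N1 with N7, and N3 with N6. The third bridge is the pair of substituted carbons.

B: What has to change?

A: C9-N1 and N7-C8 break, N1-N7 rises to a triple bond, and N1 and N7 leave as dinitrogen. In the remaining ring, C9-N3 rises to a double bond, C8-N6 rises to a double bond, and N6-N3 drops to a single bond.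

A: The step drawn here, read from left to right, is a retro-Diels-Alder loss of dinitrogen from the bicyclic adduct of an azine and an alkene.

B: Then the open questions. How high is the saddle point that separates the bicycle from the two products? And when somebody quotes "the barrier", which number is meant, and how far apart do the candidates stand?

A: Start with the bare electronic energy. Unless something else is named, an energy here is an electronic energy at ωB97M-V/def2-TZVP on geometries from B3LYP-D3(BJ)/def2-SVP in the gas phase, and a barrier is counted from the reactant at its lowest located minimum. On that footing the calculation finds an 11.7 kcal/mol barrier in electronic energy above the reactant at its lowest located minimum at ωB97M-V/def2-TZVP//B3LYP-D3(BJ)/def2-SVP in the gas phase.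

B: Now put the zero-point energy in.

A: The step then shows a 9.9 kcal/mol barrier in electronic energy with zero-point energy above the reactant at its lowest located minimum at ωB97M-V/def2-TZVP//B3LYP-D3(BJ)/def2-SVP in the gas phase.

B: And the enthalpy?

A: Here the computed step has a 10.1 kcal/mol barrier in enthalpy above the reactant at its lowest located minimum at ωB97M-V/def2-TZVP//B3LYP-D3(BJ)/def2-SVP in the gas phase.

B: Which quantity comes next, and what exactly is it?

A: The free energy of activation is the difference in Gibbs energy between the transition state and the reactant, both taken in the same standard state. For this step the calculation arrives at a 9.6 kcal/mol barrier in free energy (harmonic, 1 atm) above the reactant at its lowest located minimum at ωB97M-V/def2-TZVP//B3LYP-D3(BJ)/def2-SVP in the gas phase.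

B: And if the low modes get their own treatment?

A: The step then has a 9.6 kcal/mol barrier in free energy (low modes after Grimme, 1 atm) above the reactant at its lowest located minimum at ωB97M-V/def2-TZVP//B3LYP-D3(BJ)/def2-SVP in the gas phase.

B: What about the other standard state?

A: There the step shows a 9.6 kcal/mol barrier in free energy (low modes after Grimme, 1 M) above the reactant at its lowest located minimum at ωB97M-V/def2-TZVP//B3LYP-D3(BJ)/def2-SVP in the gas phase. Its harmonic counterpart is a 9.6 kcal/mol barrier in free energy (harmonic, 1 M) above the reactant at its lowest located minimum at ωB97M-V/def2-TZVP//B3LYP-D3(BJ)/def2-SVP in the gas phase.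

B: Where does the step lead?

A: The step has a reaction energy in electronic energy between the minima at the two ends of the path at ωB97M-V/def2-TZVP//B3LYP-D3(BJ)/def2-SVP in the gas phase that comes to -38.7 kcal/mol. It also has a reaction energy in electronic energy between the minima at the two ends of the path at B3LYP-D3(BJ)/def2-SVP in the gas phase that comes to -37.0 kcal/mol.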